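Look with me at one molecule, `[NH2:11][NH:3][CH2:6][CH:8]=[O:7]`, and read it from the right-hand side. C8 is the aldehyde carbon, double-bonded to O7 and carrying a hydrogen, H8. C6 is the methylene group between C8 and N3. N3 carries one hydrogen, H3, and a single bond to N11, and N11 has two hydrogens, one of which we call H11. From this one structure you have two channels, and they differ in almost every bond they touch.

Channel 1 is drawn like this: `[CH:8](=[O:7])[CH2:6][NH:3][NH2:11]>>[O+:7]#[C-:8].[NH:3]=[CH2:6].[NH3:11]`. What do you see change? C8-H8 breaks, N3-N11 breaks and C6-C8 breaks, and one new bond forms, N11-H8. In the reactant H8 sits on the aldehyde carbon; in the product it sits on N11. C6-N3 rises to a double bond, and C8-O7 rises to a triple bond. One molecule on the left, three on the right: `[C-]#[O+]`, `C=N` and `N`.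

Channel 2 is drawn like this: `C([CH:8]=[O:7])[NH:3][NH2:11]>>[H]/[N:11]=[N:3]/C[CH2:8][OH:7]`. Here two bonds break, N3-H3 and N11-H11, and two form, C8-H3 and O7-H11. Both hydrogens sit on nitrogen in the reactant, and in the product they sit on the carbon and the oxygen of the former aldehyde. N3-N11 rises to a double bond, and C8-O7 drops to a single bond. The skeleton stays in one piece, and the product is `[H]/N=N/CCO`.

So you have one fragmentation into three molecules and one double hydrogen shift. What is open? How far has each changing bond come at each saddle point? How high is each barrier? Which of the two has the lower one? Keep in mind that you are comparing pictures: the reactant, the saddle point and the product. To say how far a bond has come is to place it between its reactant and product values. Bond orders are Wiberg bond orders in the IAO basis, at B3LYP-D3(BJ)/def2-SVP on the data set's geometries.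

Take channel 1. At its saddle point, five of the six named atoms form a ring, and a bond that changes lies outside that ring. The optimised structure has lengths of 1.38 Å for N11-H8 and 1.29 Å for C8-H8 and 2.19 Å for N3-N11 and 1.71 Å for C6-C8 at the transition state of channel 1. How far have those four bonds come? On average the four forming and breaking bonds stand at 39% of their change in bond order.

Now channel 2, where the reacting atoms form a ring of six atoms: C8, O7, H11, N11, N3 and H3. Here the computed saddle point has lengths of 1.31 Å for C8-H3 and 1.77 Å for O7-H11 and 1.59 Å for N3-H3 and 1.05 Å for N11-H11 at the transition state of channel 2. And the same question of progress? On average the four forming and breaking bonds stand at 38% of their change in bond order.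

Now for the energies. Unless something else is named, an energy here is an electronic energy at B3LYP-D3/TZVP in the gas phase, and a barrier is counted from the reactant as the data set optimised it on its own. The energies are the RGD1 data set's own, at B3LYP-D3/TZVP; the set assigned each saddle point to its reaction with a trained classifier and reports no path followed from any of them at a DFT level; bond orders and charges are ours, at B3LYP-D3(BJ)/def2-SVP on the data set's geometries.

How high are the two barriers? From channel 1 to channel 2 the barrier in electronic energy at B3LYP-D3/TZVP in the gas phase (above the reactant as the data set optimised it on its own) goes down by 6.6 kcal/mol, from 62.5 kcal/mol to 55.9 kcal/mol. That gives the verdict on the question we left open: channel 2 has the lower barrier of the two channels told here. And what of the two product sides? The reaction energy in electronic energy at B3LYP-D3/TZVP in the gas phase (between the molecules of the two sides, each as the data set optimised it on its own) on channel 1, -6.3 kcal/mol, is lower than that on channel 2, 9.2 kcal/mol.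

What sets the two saddle points apart? Start with where each one stands between reactant and product: the transition state is early in both channels. Next, how evenly do the four bonds stand in each channel? The synchronicity at the transition state of channel 2, 0.58, is smaller than that at the transition state of channel 1, 0.91.

Look inside channel 2 for the detail. Each of its two hydrogens has two partners in this picture: H3 has N3 and C8, and H11 has N11 and O7. What do the bonds of H11 show? Its N-H bond is short here: N11-H11 at the transition state of channel 2, 1.05 Å, is shorter than N3-H3, 1.59 Å. Comparing the two bonds that break, at the transition state of channel 2, N11-H11 is less advanced than N3-H3. Comparing the two that form, at the transition state of channel 2, O7-H11 is less advanced than C8-H3. And the two bonds of H11 side by side? N11-H11 and O7-H11 are about equally far along at the transition state of channel 2.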